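On the left of `Br[C:5]#[CH:6].Br[B:1](Br)[Br:9]>>Br/[C:5](=[CH:6]/[Br:9])[B:1](Br)Br`, C5 carries a bromine and C6 carries a hydrogen, and a triple bond joins the two carbons. Next to them stands B1 with three bromines, one of them labelled Br9. On the right, B1 sits on C5 and keeps its two other bromines, Br9 sits on C6, and C5 keeps its own bromine. C5-B1 forms, C6-Br9 forms and B1-Br9 breaks. The step drawn here, read from left to right, is a haloboration of an alkyne, boron and the halogen adding to one side over four centres.

The forecaster reasoned that boron would be a strong acceptor and that the bromine on C5 would make the triple bond a poorer donor. The forecaster inferred the height of the barrier from that push and pull. It expected C5-B1 to tighten at the outset and B1-Br9 to lengthen in response. Br9 should then close onto C6 only in a second stage. The forecaster concluded that B1-Br9 would change before C6-Br9. The path should run through a single transition state in two stages. The first should bring boron attachment and the second should complete the bromine transfer. The forecaster expected a stretched B1-Br9 and a partly formed C6-Br9 at that transition state. It concluded that the transition state would be central.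

Energies are given in electronic energy at B3LYP-D3(BJ)/def2-SVP in the gas phase, unless something else is named, and a barrier is counted from the complex of the two partners. By bond order is meant the Wiberg bond order in the IAO basis, by charge the IAO charge. Where do C5, B1, C6 and Br9 stand on the climb? At 1% of the stretch of the path in which the bonds change the electronic energy at B3LYP-D3(BJ)/def2-SVP in the gas phase is 9.8 kcal/mol above the complex of the two partners, with C5-B1 at 2.53 Å (bond order 0.09), C6-Br9 at 2.97 Å (0.01), B1-Br9 at 1.94 Å (1.13).

Where does the transition state lie? The transition state lies at 25% of the stretch of the path in which the bonds change. The blind forecast that the transition state would be central does not hold: the three forming and breaking bonds have made 30% of their change in bond order at the transition state, on average: by that measure (under 40% early, over 60% late) it is early; where it lies on the way, in per cent of the stretch, is another measure.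

How high does it stand? The calculation yields a barrier of 19.5 kcal/mol in electronic energy above the complex of the two partners at ωB97M-V/def2-TZVP//B3LYP-D3(BJ)/def2-SVP in the gas phase. Along the path itself stands a barrier of 18.6 kcal/mol in electronic energy above the complex of the two partners at B3LYP-D3(BJ)/def2-SVP in the gas phase. The blind forecast of 18.0 kcal/mol for the barrier in electronic energy above the complex of the two partners at B3LYP-D3(BJ)/def2-SVP in the gas phase came out 0.6 kcal/mol too low, which counts as a hit.

Do the bonds change together or one after the other? Along the path C5-B1 changes before B1-Br9. Take C5-B1 on its own: C5-B1 reaches half of its change at 23% of the stretch of the path in which the bonds change. For the other two bonds, C6-Br9 reaches half of its change at 48% of that stretch, and B1-Br9 reaches half of its change at 53% of that stretch. The blind forecast that B1-Br9 would change before C6-Br9 along the path does not hold: along the path C6-Br9 and B1-Br9 change together.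

Now the shape of the path. The forecast that the path would run in two stages holds: the path runs in two stages through a single transition state, with no minimum between them.

The next point again concerns C5-B1, C6-Br9 and B1-Br9. At 50% of the stretch of the path in which the bonds change the electronic energy at B3LYP-D3(BJ)/def2-SVP in the gas phase is 13.5 kcal/mol above the complex of the two partners, with C5-B1 at 1.61 Å (bond order 0.83), C6-Br9 at 2.44 Å (0.55), B1-Br9 at 2.20 Å (0.66). The point at 50% of that stretch is not the path's end: its energy stands 39.4 kcal/mol above the minimum at the product end of the path. The calculation gives a reaction energy of -25.9 kcal/mol in electronic energy between the minima at the two ends of the path at B3LYP-D3(BJ)/def2-SVP in the gas phase.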